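Question: for the loss of methane from `CCNC=O`, what does a forecast made from the structures alone say about the barrier, the lengths of the changing bonds and the look of the transition state, and what does the calculation give on each item?

The forecaster could see the drawn structures, the list of bonds that change, and the method and medium. It could see no length, no bond order, no charge and no energy. The labelled reaction is `O=C[NH:2][CH2:6][CH3:4]>>O=C[NH+:2]=[CH-:6].[CH4:4]`. In the reactant `O=C[NH:2][CH2:6][CH3:4]` the carbon C6 carries the nitrogen N2, the methyl carbon C4 and the hydrogen H6. In the products the former H6 sits on C4, which gives methane, `[CH4:4]`, and what remains is `O=C[NH+:2]=[CH-:6]`, drawn with a positive formal charge on N2 and a negative one on C6. Between the two drawings C4-H6 forms, C6-H6 breaks and C4-C6 breaks. The three reacting atoms C6, H6 and C4 form a ring of three atoms at the transition state.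

The forecaster reasoned that C6 would be left as a carbene-like centre. It reasoned that the lone pair of N2 would support this centre, and that this support should be what allows the step at all. The forecaster argued that the formyl group on N2 would compete for the same lone pair, so that the barrier should be pushed upward. The forecaster thought that two bonds are given up for one gained, and it expected a costly step on that ground. From such a cost it inferred that the transition state would be late. The forecaster pictured C4-C6 as stretched beyond a normal single bond at the saddle point. It expected H6 to be shared between the two carbons, and it thought that the hydrogen would be weighted toward C4.

The data set of Grambow, Pattanaik and Green reports no path followed down from this saddle point; it checked that the motion of the imaginary mode fits the bonds that change. The saddle point and the energies at B97-D3/def2-mSVP are the set's: electronic energies in the gas phase, each side as the set optimised it, the molecules of a side together as one complex. Ours, at B3LYP-D3(BJ)/def2-SVP on the set's geometries, are the bond orders (Wiberg, IAO basis), the IAO charges and any energy named at that level.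

The geometry comes first, beginning with the carbon-carbon bond. The optimised structures have C4-C6 at 1.53 Å in the reactant and C4-C6 at 2.38 Å at the transition state. On this distance, the forecast of 2.20 Å for C4-C6 came out 0.18 Å too short.

Next is the hydrogen H6 and its two carbon partners. The bond that H6 gives up is C6-H6 at 1.10 Å in the reactant and C6-H6 at 1.24 Å at the transition state. The bond that it makes is C4-H6 at 1.40 Å, against C4-H6 at 1.10 Å in the products' complex. The blind forecast of 1.42 Å for C4-H6 at the transition state came out 0.02 Å too long, which counts as a hit. Setting the two bonds of H6 side by side at the saddle point, C6-H6 at the transition state, 1.24 Å, is shorter than C4-H6, 1.40 Å. The forecaster's guess that H6 would be weighted toward C4 therefore does not hold.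

The bond orders describe the same picture in another measure. The three-atom ring shows C4-H6 with a bond order of 0.37 at the transition state, C6-H6 with a bond order of 0.58 and C4-C6 with a bond order of 0.52. The bond from C6 to nitrogen appears as C6-N2 with a bond order of 1.26. The charges can be read atom by atom. C6 carries a charge of -0.13 e on C6 in the reactant and a charge of -0.24 e on C6 at the transition state. The methyl carbon has a charge of -0.39 e on C4 in the reactant and a charge of -0.49 e on C4 at the transition state.

How far has each bond come at the saddle point? As shares of the whole change, C4-H6 has made 38% of its change in bond order, and C6-H6 has made 39% of its change in bond order. For the carbon-carbon bond, C4-C6 has made 50% of its change in bond order. On average the three forming and breaking bonds stand at 42% of their change in bond order. The calculation also gives a synchronicity of 0.91 at the transition state. As to where the saddle point stands between the two sides, the blind forecast that the transition state would be late does not hold: the transition state is central.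

The energies close the answer. The step has a reaction energy that comes to 70.2 kcal/mol. For the way back there is a reverse barrier above the products' complex that comes to 11.6 kcal/mol. In the forward direction the saddle point stands for an 81.8 kcal/mol barrier above the reactant. Regarding that height, the blind forecast of 80.0 kcal/mol for the barrier came out 1.8 kcal/mol too low, which counts as a hit.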